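The drawing comes first, and only the drawing: `CO[C:1](=[O:5])[N-:2][N+:7]#[C:9]C#N>>CO[c:1]1[o:5][c:9](C#N)[n:7][n:2]1`. C9 carries the cyano group and stands triply bonded to N7, which has the formal positive charge. N2, beside N7, has the formal negative charge and bears C1, the carbonyl carbon, with O5 as its carbonyl oxygen and a methoxy group as its other substituent. The right side of the drawing holds a five-membered ring. The one bond drawn as new is C9-O5.

The step drawn here, read from left to right, is a ring closure of an N-acyl nitrile imine to a 1,3,4-oxadiazole. The ring closes through the carbonyl oxygen of the alkoxycarbonyl group on nitrogen, not through that group's alkoxy oxygen.

A sceptic wants three things settled before quoting any barrier. How high is the saddle point? Counted from where? And how much of the figure belongs to the method chosen?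

Unless the sentence names something else, read every energy as electronic energy at ωB97M-V/def2-TZVP on geometries from B3LYP-D3(BJ)/def2-SVP in the gas phase and every barrier as measured from the reactant at its lowest located minimum. On that footing the calculation finds a 10.2 kcal/mol barrier in electronic energy above the reactant at its lowest located minimum at ωB97M-V/def2-TZVP//B3LYP-D3(BJ)/def2-SVP in the gas phase.

Now the zero. The step starts from one molecule, so no pair of partners has to be separated. Does the reactant end of the path offer a starting point of its own? That minimum carries a 10.2 kcal/mol barrier in electronic energy above the minimum at the reactant end of the path at ωB97M-V/def2-TZVP//B3LYP-D3(BJ)/def2-SVP in the gas phase.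

Next the method. What happens when the geometries stay put and only the energy evaluation changes? Keeping the structures of the saddle point and of the minima on both sides as B3LYP-D3(BJ)/def2-SVP gave them, the barrier in electronic energy above the reactant at its lowest located minimum in the gas phase is 14.1 kcal/mol at B3LYP-D3(BJ)/def2-SVP, 11.1 kcal/mol at B3LYP-D3(BJ)/6-31G(d), 15.0 kcal/mol at M06-2X/6-311+G(d,p), 12.9 kcal/mol at ωB97X-D/6-311+G(d,p) and 10.2 kcal/mol at ωB97M-V/def2-TZVP. Each of these values can then be set against the level that produced the geometries. Keep the functional and swap the basis set: going from B3LYP-D3(BJ)/def2-SVP to B3LYP-D3(BJ)/6-31G(d)//B3LYP-D3(BJ)/def2-SVP, in electronic energy in the gas phase, lowers the barrier, counted from the reactant at its lowest located minimum, by 3.0 kcal/mol. With another functional and another basis set, going from B3LYP-D3(BJ)/def2-SVP to ωB97X-D/6-311+G(d,p)//B3LYP-D3(BJ)/def2-SVP, in electronic energy in the gas phase, lowers the barrier, counted from the reactant at its lowest located minimum, by 1.2 kcal/mol. A further pairing of the two gives the next comparison: going from B3LYP-D3(BJ)/def2-SVP to M06-2X/6-311+G(d,p)//B3LYP-D3(BJ)/def2-SVP, in electronic energy in the gas phase, moves the barrier, counted from the reactant at its lowest located minimum, by 0.9 kcal/mol: the two values count as about the same.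

One question is left: does a continuum around the molecule move the count? The barrier, counted from the reactant at its lowest located minimum, moves by 0.6 kcal/mol on the way from the gas phase into a conductor-like polarizable continuum model of acetonitrile, at B3LYP-D3(BJ)/def2-SVP, in electronic energy: the two values count as about the same. The barrier, counted from the reactant at its lowest located minimum, moves by 0.9 kcal/mol on the way from the gas phase into the SMD (solvation model based on density) continuum model of acetonitrile, at B3LYP-D3(BJ)/def2-SVP, in electronic energy: the two values count as about the same. Now a second solvent, again under two models. The barrier, counted from the reactant at its lowest located minimum, moves by 0.3 kcal/mol on the way from the gas phase into a conductor-like polarizable continuum model of toluene, at B3LYP-D3(BJ)/def2-SVP, in electronic energy: the two values count as about the same. The barrier, counted from the reactant at its lowest located minimum, rises by 1.1 kcal/mol on the way from the gas phase into the SMD (solvation model based on density) continuum model of toluene, at B3LYP-D3(BJ)/def2-SVP, in electronic energy.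

Where does the step lead? The step shows a -16.0 kcal/mol reaction energy in electronic energy between the minima at the two ends of the path at B3LYP-D3(BJ)/def2-SVP in the gas phase. The ring closure shows a -29.2 kcal/mol reaction energy in electronic energy between the minima at the two ends of the path at ωB97M-V/def2-TZVP//B3LYP-D3(BJ)/def2-SVP in the gas phase.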